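`c1ccc([C:7]#[N+:4][CH2-:9])cc1.CS[C:2]#[CH:3]>>CS[C:2]1=[CH:3][CH2:9][N:4]=[C:7]1c1ccccc1`

`c1ccc([C:7]#[N+:4][CH2-:9])cc1.CC[C:2]#[CH:3]>>CC[C:2]1=[CH:3][CH2:9][N:4]=[C:7]1c1ccccc1`

The pair shown is made of two reactions of a single class: each time, from left to right as drawn, a 1,3-dipolar cycloaddition of a nitrile ylide to an alkyne.

The left-hand side of the methylthio member and of the ethyl member holds the same nitrile ylide: a phenyl group on C7, C7 triple-bonded to N4, which carries the positive formal charge, and N4 bonded to the methylene carbon C9, which carries the negative one. Beside it stands a terminal alkyne, with C2 triple-bonded to C3 and a hydrogen on C3. The right-hand side of each reaction is a single neutral molecule with a five-membered ring. Its ring atoms are C2, C3, C9, N4 and C7. Two bonds are new on that side: C7-C2 and C9-C3. No bond between the labelled atoms is gone. C2-C3 is a double bond there, and the nitrogen joined to C7 by a triple bond on the left-hand side is joined to it by a double bond on the right-hand side. The formal charges are gone. The one group changed is the substituent on C2: a methylthio group in the methylthio member, bound through sulfur, and an ethyl group in the ethyl member, bound through its methylene carbon. On both sides of each reaction it stands directly on C2, one of the atoms whose bonds change.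

The reaction energies compared come from the single level B3LYP-D3(BJ)/def2-SVP, for the gas phase; reactants and products keep the structures optimised at B3LYP-D3(BJ)/def2-SVP, where their harmonic frequencies are computed as well; both reaction energies are defined alike: the difference between the separate, relaxed molecules of the two sides, with the left-hand side subtracted; lower means more negative or less positive, and a lower member is named only where the two differ by more than 1.0 kcal/mol; the zero-point-corrected energy of a molecule is its electronic energy together with what its harmonic vibrations hold at absolute zero.

For the reaction energy in electronic energy the calculation returns -94.1 kcal/mol for the methylthio member and -90.7 kcal/mol for the ethyl member; the methylthio member's reaction energy is the lower of the two, by 3.4 kcal/mol.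

In the zero-point-corrected energy, -88.4 kcal/mol is computed as the reaction energy of the methylthio member, -85.0 kcal/mol as that of the ethyl member; the difference comes to 3.4 kcal/mol, and the lower value belongs to the methylthio member.

On paper, the ethyl member's reaction forwards and the methylthio member's backwards add up to an exchange, whose energy is the ethyl member's reaction energy less the methylthio member's.

The step from electronic energy to the zero-point-corrected energy changes the reaction energy of the methylthio member by +5.7 kcal/mol and that of the ethyl member by +5.7 kcal/mol: the difference stays at +3.4 kcal/mol, the same to the tenth.

For this class the count runs over 330 pairs, which draw on 305 reactions: the median sizes are 5.7 kcal/mol for the shift of a reaction energy and 0.1 kcal/mol for the change of a difference; in eight pairs out of ten the change stays at 0.5 kcal/mol or less; for the 193 pairs that can be ranked in electronic energy, the ranking in the zero-point-corrected energy is the same in 187, reversed in none and too close to call in 6; this pair was itself counted for the class.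

On a further pair from this class, estimate the difference in the zero-point-corrected energy by the one in electronic energy; eight times out of ten the two lie within 0.5 kcal/mol; of the 193 ranked pairs the ranking survives in 187; a difference changes by 0.1 kcal/mol in the median, a reaction energy on its own shifts by 5.7 kcal/mol: at least twice as much; what is measured is the change of the kind of energy, not the error of the harmonic treatment.

In this pair the difference is the same to the tenth at both settings, within the rule's 0.5 kcal/mol; and the methylthio member keeps the lower reaction energy from electronic energy to the zero-point-corrected energy.

How often such an estimate holds was counted on some computed cases of the class; for further cases it may hold less often.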